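Two bonds have to form in `C/[CH:5]=[CH:6]/[CH:8]=[CH2:1].O=C[C:2]#[C:4]c1ccccc1>>C[C@H:5]1[CH:6]=[CH:8][CH2:1][C:2](C=O)=[C:4]1c1ccccc1`: C1-C2 and C5-C4. C1 is the methylene end of the diene `[CH2:1]=[CH:8]/[CH:6]=[CH:5]/C`, and C5 is its other end, the carbon that carries the methyl group. In the alkyne `O=C[C:2]#[C:4]c1ccccc1`, C2 carries the aldehyde group and C4 carries the phenyl group. The product `C[C@H:5]1[CH:6]=[CH:8][CH2:1][C:2](C=O)=[C:4]1c1ccccc1` has a six-membered ring made up of C1, C2, C4, C5, C6 and C8. Reading the two sides of the drawing against each other, C1-C8 drops to a single bond, C6-C5 drops to a single bond, and C8-C6 rises to a double bond. C2-C4, a triple bond in the alkyne, is a double bond in the product. The aldehyde group stays on C2, the phenyl group stays on C4, and the methyl group stays on C5, which now has four single bonds. The step drawn here, read from left to right, is a Diels-Alder reaction with an alkyne as the dienophile. Turning an acyl group about its bond to the alkyne carbon can give more than one saddle point, and only one of them is given here, so its barrier is not shown to be the lowest; a check of eight reactions of amide, aldehyde, trifluoromethyl ketone and diester alkynes (b3lyp-d3bj with def2-svp, up to five starts each) found two to four, the two lowest about the same in height on six, close on two. At the saddle point the reacting atoms form a ring of six atoms. This structure and the minima on both sides were optimised at B3LYP-D3(BJ)/def2-SVP. How high does the saddle point stand above the two separated molecules? How much energy lies between the two sides of the reaction? And how far do these numbers differ when other levels are applied as single points to the optimised structures?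

Unless something else is named, an energy here is an electronic energy at B3LYP-D3(BJ)/def2-SVP in the gas phase and a barrier is counted from the separated molecules. The step has a barrier that comes to 12.0 kcal/mol above the separated molecules, in electronic energy at B3LYP-D3(BJ)/def2-SVP in the gas phase. Its two sides are linked by a reaction energy of -63.6 kcal/mol between the separate, relaxed molecules of the two sides, in electronic energy at B3LYP-D3(BJ)/def2-SVP in the gas phase. A single point on the optimised saddle point gives a barrier that comes to 17.2 kcal/mol above the separated molecules, in electronic energy at M06-2X/6-311+G(d,p)//B3LYP-D3(BJ)/def2-SVP in the gas phase. For the two sides of the step, the same single points give a reaction energy of -63.0 kcal/mol between the separate, relaxed molecules of the two sides, in electronic energy at M06-2X/6-311+G(d,p)//B3LYP-D3(BJ)/def2-SVP in the gas phase. From B3LYP-D3(BJ)/def2-SVP to M06-2X/6-311+G(d,p)//B3LYP-D3(BJ)/def2-SVP the barrier, counted from the separated molecules, rises by 5.2 kcal/mol; both barriers are in electronic energy in the gas phase. A further single point on the optimised saddle point gives a barrier that comes to 18.7 kcal/mol above the separated molecules, in electronic energy at ωB97X-D/6-311+G(d,p)//B3LYP-D3(BJ)/def2-SVP in the gas phase. For the two sides it gives a reaction energy of -65.2 kcal/mol between the separate, relaxed molecules of the two sides, in electronic energy at ωB97X-D/6-311+G(d,p)//B3LYP-D3(BJ)/def2-SVP in the gas phase. From B3LYP-D3(BJ)/def2-SVP to ωB97X-D/6-311+G(d,p)//B3LYP-D3(BJ)/def2-SVP the barrier, counted from the separated molecules, rises by 6.7 kcal/mol; both barriers are in electronic energy in the gas phase.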